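The exam question is how high the barrier is and what the transition state looks like in the step `C[Si:7](C)(C)[C:5](c1ccc(F)cc1)=[O:4]>>C[Si:7](C)(C)[O:4][C:5]c1ccc(F)cc1`.

On seeing the two structures, the forecaster pictured C5 left as a divalent carbene carbon bearing the aryl ring and a new siloxy substituent. As drawn, from left to right, this step is a 1,2-shift of silicon from carbon to oxygen in an acylsilane. The drawn structures fix what has to change. On the left, Si7 carries three methyl groups and is bonded to C5, and C5 carries the ring and a double bond to O4. On the right, Si7 still carries its three methyl groups but is bonded to O4, and O4 is bonded to C5, which has only the ring as a further neighbour. The ring bears fluorine para to C5 on both sides. So Si7-O4 forms, Si7-C5 breaks, and C5-O4 drops to a single bond in the same step.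

The forecaster pictured Si7 bridging C5 and O4 at the transition state. It reasoned that silicon's preference for oxygen over carbon would drive the migration. The forecaster judged that the carbene would still make the step uphill in electronic energy. It thought that donation from the oxygen lone pairs and conjugation with the ring should keep that climb in check. The forecaster concluded that the transition state should be late, because an uphill step that forms a high-energy species should resemble the carbene side. The forecaster expected Si7-C5 to be largely broken at that point, and it expected Si7-O4 to be close to its final length already. The forecaster argued that a pi bond would be broken with no new pi bond to compensate, and it expected the barrier to carry that cost.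

Start with the height of the climb. For the energies, barriers are counted from the minimum at the reactant end of the path; unless something else is named they are given in electronic energy, in the gas phase, at PBE0-D3(BJ)/def2-TZVP//B3LYP-D3(BJ)/def2-SVP. The calculation gives a barrier of 30.6 kcal/mol in electronic energy above the minimum at the reactant end of the path at PBE0-D3(BJ)/def2-TZVP//B3LYP-D3(BJ)/def2-SVP in the gas phase. The blind forecast of 30.0 kcal/mol for the barrier in electronic energy above the minimum at the reactant end of the path at PBE0-D3(BJ)/def2-TZVP//B3LYP-D3(BJ)/def2-SVP in the gas phase came out 0.6 kcal/mol too low, which counts as a hit. The step as a whole comes with a 26.0 kcal/mol reaction energy in electronic energy between the minima at the two ends of the path at PBE0-D3(BJ)/def2-TZVP//B3LYP-D3(BJ)/def2-SVP in the gas phase.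

Now the geometry, beginning with the breaking bond. The optimised structures have Si7-C5 measuring 1.95 Å at the reactant end of the path and Si7-C5 measuring 2.04 Å at the transition state. The forecast of 2.30 Å for Si7-C5 came out 0.26 Å too long. The forming bond is the next one to look at. Here the computed path has Si7-O4 measuring 1.75 Å at the product end of the path and Si7-O4 measuring 1.88 Å at the transition state. The forecast of 1.85 Å for Si7-O4 came out 0.03 Å too short, which counts as a hit.

Lengths alone leave open how far each bond has come, so the electronic description is needed as well. For that purpose, by bond order is meant the Wiberg bond order in the IAO basis, by charge the IAO charge, at B3LYP-D3(BJ)/def2-SVP. The saddle point carries a bond order of 0.41 for Si7-O4 at the transition state and a bond order of 0.49 for Si7-C5. The bond drawn double on the left stands there with a bond order of 1.54 for C5-O4.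

Charge comes next, with 1.03 e on Si7 at the reactant end of the path beside 1.23 e on Si7 at the transition state. The carbon has 0.11 e on C5 at the reactant end of the path beside 0.01 e on C5 at the transition state. The oxygen has -0.40 e on O4 at the reactant end of the path beside -0.47 e on O4 at the transition state.

What remains is the shape of the path and the place of the saddle point on it. The path runs in two stages through a single transition state, with no minimum between them. Si7-O4 has covered 58% of the way to its product bond order at the transition state. Si7-C5 has covered 43% of the way to its product bond order. At the transition state, Si7-O4 is further along than Si7-C5, and the calculation assigns a synchronicity of 0.85 at the transition state. On average the two forming and breaking bonds stand at 51% of their change in bond order at the transition state. As for where the saddle point stands along the path, the blind forecast that the transition state would be late does not hold: the transition state is central.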